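Read from the drawn structures, the three-atom partner `COC(=O)[C:6]#[N+:7][N-:5]C` carries a methyl ester group on the carbon C6 and a methyl group on the nitrogen N5, with N7 between them; N7 bears the formal positive charge and N5 the negative one. The alkyne `C[C:3]#[CH:8]` has a methyl group on C3, while C8 holds only a hydrogen. In the product `COC(=O)[c:6]1[n:7][n:5](C)[cH:8][c:3]1C` the ester-bearing carbon is joined to the methyl-bearing alkyne carbon, and the methylated nitrogen to the unsubstituted end. Two bonds form: C6-C3 is a new bond, and N5-C8 is a new bond as well. The product ring as drawn counts five members, and the formal charges of the starting dipole are gone.

At the saddle point the reacting atoms form a ring of five atoms. Both substituted carbons meet in one of the new bonds, and the ester group stands directly on one of them.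

What does it cost to bring the two molecules to that saddle point, and how does the answer depend on the level at which the energy is evaluated? For what follows, the level is B3LYP-D3(BJ)/def2-SVP in the gas phase and the energies are given in electronic energy, unless something else is named; a barrier is counted from the separated molecules. The stationary points were optimised at this level alone, and the other levels are single points on those structures. For the climb to the saddle point, the barrier in electronic energy above the separated molecules in the gas phase, always with the saddle point and the minima on both sides as optimised at B3LYP-D3(BJ)/def2-SVP, comes to 5.6 kcal/mol at B3LYP-D3(BJ)/def2-SVP, 11.7 kcal/mol at M06-2X/def2-TZVP and 10.1 kcal/mol at ωB97X-D/6-311+G(d,p).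

How does each of the two single-point levels stand against the level of the optimisation? Taking them one at a time, in electronic energy in the gas phase, the change from B3LYP-D3(BJ)/def2-SVP to M06-2X/def2-TZVP//B3LYP-D3(BJ)/def2-SVP raises the barrier, counted from the separated molecules, by 6.1 kcal/mol. For the remaining level, in electronic energy in the gas phase, the change from B3LYP-D3(BJ)/def2-SVP to ωB97X-D/6-311+G(d,p)//B3LYP-D3(BJ)/def2-SVP raises the barrier, counted from the separated molecules, by 4.5 kcal/mol.

What of the energy of the ring closure as a whole? The optimisation level yields a -112.6 kcal/mol reaction energy in electronic energy between the separate, relaxed molecules of the two sides at B3LYP-D3(BJ)/def2-SVP in the gas phase. The next evaluation returns a -110.6 kcal/mol reaction energy in electronic energy between the separate, relaxed molecules of the two sides at M06-2X/def2-TZVP//B3LYP-D3(BJ)/def2-SVP in the gas phase. The last of the three comes out with a -114.0 kcal/mol reaction energy in electronic energy between the separate, relaxed molecules of the two sides at ωB97X-D/6-311+G(d,p)//B3LYP-D3(BJ)/def2-SVP in the gas phase.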